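Start with the groups around the reacting atoms in `O=[N+]([O-])c1ccc([C:4]#[N+:3][CH2-:5])cc1.c1coc([C:8]#[CH:9])c1>>O=[N+]([O-])c1ccc([C:4]2=[N:3][CH2:5][C:8](c3ccco3)=[CH:9]2)cc1`. On the left, a phenyl ring with a nitro group in the para position sits on C4, and C5 is a methylene end with two hydrogens. In the second molecule, a furan ring sits on C8, joined through the ring carbon next to its oxygen, and C9 is the terminal alkyne carbon with one hydrogen. As drawn, from left to right, this step is a 1,3-dipolar cycloaddition of a nitrile ylide to an alkyne.

The ylide `[CH2-:5][N+:3]#[C:4]c1ccc([N+](=O)[O-])cc1` has a triple bond between C4 and N3, a formal plus charge on N3 and a formal minus charge on C5. The alkyne `[CH:9]#[C:8]c1ccco1` has its triple bond between C8 and C9. The right side holds one molecule, `O=[N+]([O-])c1ccc([C:4]2=[N:3][CH2:5][C:8](c3ccco3)=[CH:9]2)cc1`, with a five-membered ring made of C4, N3, C5, C8 and C9, and with no formal charge on N3 or C5. Two bonds are new on the product side. C4-C9 joins the carbon that bears the nitrophenyl group to the carbon that bears the lone alkyne hydrogen, and C5-C8 joins the methylene carbon to the carbon that bears the furan ring. No bond is gone as drawn. C4-N3 is a double bond on the product side, and so is C8-C9. The two aryl rings end up on C4 and C8, with C9 between those two carbons in the new ring.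

A single level serves throughout, B3LYP-D3(BJ)/def2-SVP in the gas phase, for geometries and harmonic frequencies too; in this class two molecules become one; the two reaction energies told here are taken between the separate, relaxed molecules of the two sides, as the product side's energy less the reactant side's. The electronic reaction energy of this step, -98.0 kcal/mol, becomes -92.4 kcal/mol with zero-point energy: the correction amounts to +5.6 kcal/mol. Zero-point energy is what vibrations hold even at absolute zero; two molecules end as one, so free motion has turned into further vibrations, and the product side holds more zero-point energy. Across all classes, over 22,029 computed steps in which two molecules become one (none larger than 28 non-hydrogen atoms), the middle one of the corrections is +4.5 kcal/mol; four in five stay between +3.4 kcal/mol and +5.6 kcal/mol; a step of an unknown class can go by this: add 4.5 kcal/mol to its electronic reaction energy, give or take 1.1 kcal/mol. That margin comes from the classes counted, most of them cycloadditions, and holds less often outside them. Set apart as this class, 296 counted steps show a median correction of +5.7 kcal/mol, with +5.4 kcal/mol to +6.4 kcal/mol for four in five; this step lies inside that range. Knowing the class sharpens the estimate: add 5.7 kcal/mol to the electronic reaction energy of a further step to reach the one with zero-point energy, margin 0.7 kcal/mol, as far as that range reaches from the median; such a margin covers the correction alone and says nothing of how accurate either reaction energy is. This step by the coarser rule: -93.5 kcal/mol, against -92.4 kcal/mol from the calculation, a gap of 1.1 kcal/mol, inside that rule's margin of 1.1 kcal/mol. By the class's median, -98.0 kcal/mol plus 5.7 kcal/mol, the estimate for this step is -92.3 kcal/mol: a gap of 0.1 kcal/mol to the computed -92.4 kcal/mol, inside the class's margin of 0.7 kcal/mol; here the class's rule comes nearer.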